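Let us start with what we have on the board: `N#Cc1ccc([C:4]#[N+:9][CH2-:5])cc1.Fc1cc(F)cc([C:7]#[N:6])c1>>N#Cc1ccc([C:4]2=[N:9][CH2:5][N:6]=[C:7]2c2cc(F)cc(F)c2)cc1`. Take the left-hand molecule. C4 carries a benzene ring with a cyano group para to it, and from C4 the chain runs on through N9, which bears the formal positive charge, to C5, a methylene end with the formal negative charge. In the partner, a benzene ring with two fluorines meta to C7 carries that carbon, and C7 belongs to a cyano group whose nitrogen is N6. The cyano group on the first ring stands unchanged in the product.

Now we compare the two sides. Two bonds form, C4-C7 and C5-N6, and both C7-N6 and C4-N9 are drawn triple on the left and double on the right. The drawn product has a five-membered ring. As drawn, from left to right, this step is a 1,3-dipolar cycloaddition of a nitrile ylide to a cyano group.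

That leaves us with some questions. How high is the barrier of this step? From which starting point do we count it? And how far does the number move when the same structures go to other levels?

Before any energy goes on the board, we fix the convention: the level is ωB97M-V/def2-TZVP//B3LYP-D3(BJ)/def2-SVP in the gas phase, the energies are given in electronic energy and a barrier is counted from the separated molecules, unless something else is named. On that count the calculation finds a barrier of 5.8 kcal/mol in electronic energy above the separated molecules at ωB97M-V/def2-TZVP//B3LYP-D3(BJ)/def2-SVP in the gas phase.

That zero is one of two, because the two partners also meet in a complex, and we can count from there as well. The same saddle point then stands at a barrier of 14.8 kcal/mol in electronic energy above the complex of the two partners at ωB97M-V/def2-TZVP//B3LYP-D3(BJ)/def2-SVP in the gas phase. How far apart do the two zeros lie at the level of the geometries? Counted from the complex of the two partners the barrier in electronic energy at B3LYP-D3(BJ)/def2-SVP in the gas phase is 11.3 kcal/mol higher than counted from the separated molecules. The depth of the complex is no sharp number here: in a double-zeta basis close partners borrow each other's basis functions, and that lowers both the complex and the transition state by a few kcal/mol against the separated molecules.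

Now we hold the structures still and change only the method behind the energy. One set of structures, the saddle point and the minima on both sides as optimised at B3LYP-D3(BJ)/def2-SVP, gives a barrier in electronic energy above the separated molecules in the gas phase of 3.1 kcal/mol at B3LYP-D3(BJ)/def2-SVP, 4.7 kcal/mol at M06-2X/6-31G(d), 7.3 kcal/mol at M06-2X/def2-TZVP, 3.4 kcal/mol at PBE0-D3(BJ)/def2-TZVP and 5.8 kcal/mol at ωB97M-V/def2-TZVP. We take the shifts one at a time, each against the level of the geometries. From B3LYP-D3(BJ)/def2-SVP to M06-2X/6-31G(d)//B3LYP-D3(BJ)/def2-SVP the barrier, counted from the separated molecules, rises by 1.6 kcal/mol; both barriers are in electronic energy in the gas phase. Then, from B3LYP-D3(BJ)/def2-SVP to M06-2X/def2-TZVP//B3LYP-D3(BJ)/def2-SVP the barrier, counted from the separated molecules, rises by 4.2 kcal/mol; both barriers are in electronic energy in the gas phase. Last, from B3LYP-D3(BJ)/def2-SVP to PBE0-D3(BJ)/def2-TZVP//B3LYP-D3(BJ)/def2-SVP the barrier, counted from the separated molecules, moves by 0.3 kcal/mol: the two values count as about the same; both barriers are in electronic energy in the gas phase.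

Where does the step lead? The step has a reaction energy of -50.6 kcal/mol in electronic energy between the minima at the two ends of the path at B3LYP-D3(BJ)/def2-SVP in the gas phase. It also has a reaction energy of -56.8 kcal/mol in electronic energy between the minima at the two ends of the path at ωB97M-V/def2-TZVP//B3LYP-D3(BJ)/def2-SVP in the gas phase.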